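Two bonds have to be made in `c1csc([C:2]#[N+:6][O-:4])c1.C1CC1[CH:1]=[CH2:3]>>c1csc([C:2]2=[N:6][O:4][CH2:3][C@@H:1]2C2CC2)c1`: C2-C1 and O4-C3. Neither partner loses a link between two atoms outright. The triple bond C2-N6 of the nitrile oxide ends as a double bond in the product, and C1-C3 of the alkene drops to a single bond. In the nitrile oxide, C2 carries the thiophene ring, N6 bears the formal positive charge, and O4, bonded to N6, bears the formal negative charge. In the alkene, C1 carries the cyclopropyl group and C3 is the methylene end. The atoms C2, N6, O4, C3 and C1 make up the new ring of five atoms in the product. As drawn, from left to right, this step is a 1,3-dipolar cycloaddition of a nitrile oxide to an alkene.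

The saddle point and the minima on both sides were optimised at B3LYP-D3(BJ)/def2-SVP in the gas phase, and at the saddle point the reacting atoms form a ring of five atoms. Three other levels are single points on those geometries. How high is the barrier at each level, what is the energy between the two ends of the step, and how far does each barrier lie from the value at the geometry's own level? Unless the sentence names something else, read every energy as electronic energy at B3LYP-D3(BJ)/def2-SVP in the gas phase and every barrier as measured from the separated molecules. For the optimisation level itself, the calculation finds a barrier that comes to 10.5 kcal/mol in electronic energy above the separated molecules at B3LYP-D3(BJ)/def2-SVP in the gas phase.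

A change of both functional and basis set brings a barrier that comes to 14.0 kcal/mol in electronic energy above the separated molecules at M06-2X/6-31G(d)//B3LYP-D3(BJ)/def2-SVP in the gas phase. Another functional, on the basis set of the optimisation, yields a barrier that comes to 10.7 kcal/mol in electronic energy above the separated molecules at PBE0-D3(BJ)/def2-SVP//B3LYP-D3(BJ)/def2-SVP in the gas phase. That same functional with a change of basis set gives a barrier that comes to 12.7 kcal/mol in electronic energy above the separated molecules at PBE0-D3(BJ)/def2-TZVP//B3LYP-D3(BJ)/def2-SVP in the gas phase.

Now the two ends of the step. The series opens with a reaction energy that comes to -41.6 kcal/mol in electronic energy between the separate, relaxed molecules of the two sides at B3LYP-D3(BJ)/def2-SVP in the gas phase. Next stands a reaction energy that comes to -52.4 kcal/mol in electronic energy between the separate, relaxed molecules of the two sides at M06-2X/6-31G(d)//B3LYP-D3(BJ)/def2-SVP in the gas phase, and then comes a reaction energy that comes to -48.4 kcal/mol in electronic energy between the separate, relaxed molecules of the two sides at PBE0-D3(BJ)/def2-SVP//B3LYP-D3(BJ)/def2-SVP in the gas phase. The series closes with a reaction energy that comes to -46.0 kcal/mol in electronic energy between the separate, relaxed molecules of the two sides at PBE0-D3(BJ)/def2-TZVP//B3LYP-D3(BJ)/def2-SVP in the gas phase.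

The barriers can now be placed beside the value from the optimisation level, in the same order of levels. Set against B3LYP-D3(BJ)/def2-SVP, M06-2X/6-31G(d)//B3LYP-D3(BJ)/def2-SVP raises the barrier, counted from the separated molecules, by 3.5 kcal/mol; both barriers are in electronic energy in the gas phase. For the next level, set against B3LYP-D3(BJ)/def2-SVP, PBE0-D3(BJ)/def2-SVP//B3LYP-D3(BJ)/def2-SVP moves the barrier, counted from the separated molecules, by 0.2 kcal/mol: the two values count as about the same; both barriers are in electronic energy in the gas phase. For the remaining level, set against B3LYP-D3(BJ)/def2-SVP, PBE0-D3(BJ)/def2-TZVP//B3LYP-D3(BJ)/def2-SVP raises the barrier, counted from the separated molecules, by 2.2 kcal/mol; both barriers are in electronic energy in the gas phase.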